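`C[SiH:5](C)[CH2:4]/[CH:7]=[CH:8]/c1ccc(F)cc1`

One bond has to be made and one broken: Si5-C8 forms and Si5-C4 breaks in the reaction as drawn, `C[SiH:5](C)[CH2:4]/[CH:7]=[CH:8]/c1ccc(F)cc1>>C[SiH:5](C)[C@@H:8](c1ccc(F)cc1)[CH:7]=[CH2:4]`. The step drawn here, read from left to right, is a 1,3-silyl shift of an allylsilane.

The reactant, `C[SiH:5](C)[CH2:4]/[CH:7]=[CH:8]/c1ccc(F)cc1`, holds an open chain of three carbons, C4, C7 and C8. Si5 is attached at C4, a methylene carbon with two hydrogens. C4 is singly bonded to C7, while C7 and C8 share the double bond, each of them bearing one hydrogen. That double bond is drawn trans, with C4 on one side and a benzene ring on the other. The ring stands on C8 and carries a fluorine atom para to C8. Si5 is four-coordinate: besides C4 it bears two methyl groups and one hydrogen. These three substituents on silicon keep their bonds as drawn, and the fluorinated ring keeps its own. In the same step, C4-C7 rises to a double bond and C7-C8 drops to a single bond. No atom enters or leaves, and no hydrogen changes its place: reactant and product are isomers.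

The product, `C[SiH:5](C)[C@@H:8](c1ccc(F)cc1)[CH:7]=[CH2:4]`, has the new Si5-C8 bond and a terminal vinyl group made of C7 and C4, with C4 as its methylene end. C8 now bears silicon, the fluorinated benzene ring, C7 and one hydrogen. These are four different substituents, and C8 is a stereocentre, drawn as one configuration.

Gas phase, electronic energies, barriers from the reactant at its lowest located minimum; the geometries come from B3LYP-D3(BJ)/def2-SVP. -0.4 kcal/mol: by so much this step's barrier moves from B3LYP-D3(BJ)/def2-SVP, 48.6 kcal/mol, to ωB97M-V/def2-TZVP, 48.2 kcal/mol. In its class, 138 steps computed alike, the same change comes to -1.5 kcal/mol in the median and to between -2.7 kcal/mol and 0.0 kcal/mol in eight of ten: this step lies inside that span. In eight of ten or more of these steps the class's median, added to the barrier at B3LYP-D3(BJ)/def2-SVP, gave the barrier at ωB97M-V/def2-TZVP to within 1.5 kcal/mol: on a next step of the class computed alike allow for that much. For this step too the sum came within the allowance: 47.1 kcal/mol, 1.1 kcal/mol from its barrier at ωB97M-V/def2-TZVP; without the median added the miss is 0.4 kcal/mol; this step is itself among the 138 steps counted.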